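`[N-:4]=[N+:8]=[O:7].CC(=O)[C:2]1=[CH:6]C(=O)C=CC1=O`

Notes to self on this cycloaddition. Bonds to make: O7-C2 forms and N4-C6 forms. Nothing is drawn as breaking outright. Along the way C2-C6 drops to a single bond, and so does O7-N8. The full labelled equation, for reference, is `[N-:4]=[N+:8]=[O:7].CC(=O)[C:2]1=[CH:6]C(=O)C=CC1=O>>CC(=O)[C@:2]12C(=O)C=CC(=O)[C@H:6]1[N:4]=[N:8][O:7]2`.

Reading the structures. The three-atom partner is `[N-:4]=[N+:8]=[O:7]`, a chain with N4 at one end, N8 in the middle and O7 at the other end; as drawn, N4 carries the negative formal charge and N8 the positive one. The other partner is `CC(=O)[C:2]1=[CH:6]C(=O)C=CC1=O`, a six-membered carbon ring with two ring carbonyl groups. C2 carries the acetyl group, C6 carries a hydrogen, and the two are joined by a double bond in that ring. The two ends of the chain attach across this double bond, O7 to the acetyl-bearing carbon C2 and N4 to C6. The product `CC(=O)[C@@:2]12[O:7][N:8]=[N:4][C@@H:6]1C(=O)C=CC2=O` has a new heterocycle fused to the carbon ring along C2-C6, and both C2 and C6 have become stereocentres.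

At the saddle point the reacting atoms C2, C6, N4, N8 and O7 form a ring of five atoms, and a carbonyl group conjugated with the reacting C2-C6 double bond lies s-cis to that bond. The saddle point and the minima on both sides were optimised at B3LYP-D3(BJ)/def2-SVP in the gas phase; every other level below is a single point on those geometries.

Questions I want answered. How high is the barrier at the level of the geometries? What does each of the other levels give for the same step? Which way does each shift go, and by how much?

Convention before any number: what follows is electronic energy at B3LYP-D3(BJ)/def2-SVP in the gas phase wherever nothing else is named, with each barrier counted from the separated molecules.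

Barriers, taken level by level: on the geometries optimised at B3LYP-D3(BJ)/def2-SVP, the saddle point's and those of the minima on both sides, the barrier in electronic energy above the separated molecules in the gas phase comes to 24.8 kcal/mol at B3LYP-D3(BJ)/def2-SVP, 31.1 kcal/mol at B3LYP/def2-SVP, 27.2 kcal/mol at PBE0-D3(BJ)/def2-TZVP and 29.4 kcal/mol at ωB97X-D/6-311+G(d,p).

Reaction energies, kept apart from the barriers. The level of the geometries gives a reaction energy in electronic energy between the separate, relaxed molecules of the two sides at B3LYP-D3(BJ)/def2-SVP in the gas phase that comes to 3.4 kcal/mol. With the dispersion term left out, the step has a reaction energy in electronic energy between the separate, relaxed molecules of the two sides at B3LYP/def2-SVP//B3LYP-D3(BJ)/def2-SVP in the gas phase that comes to 9.1 kcal/mol. Next in the list comes a reaction energy in electronic energy between the separate, relaxed molecules of the two sides at PBE0-D3(BJ)/def2-TZVP//B3LYP-D3(BJ)/def2-SVP in the gas phase that comes to 0.4 kcal/mol. The remaining level yields a reaction energy in electronic energy between the separate, relaxed molecules of the two sides at ωB97X-D/6-311+G(d,p)//B3LYP-D3(BJ)/def2-SVP in the gas phase that comes to -0.6 kcal/mol.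

Now the shifts against the level of the geometries, in the same order. For the dispersion term, at B3LYP-D3(BJ)/def2-SVP, in electronic energy, the D3(BJ) dispersion term lowers the barrier, counted from the separated molecules, by 6.4 kcal/mol. Then, going from B3LYP-D3(BJ)/def2-SVP to PBE0-D3(BJ)/def2-TZVP//B3LYP-D3(BJ)/def2-SVP, in electronic energy in the gas phase, raises the barrier, counted from the separated molecules, by 2.4 kcal/mol. Finally, going from B3LYP-D3(BJ)/def2-SVP to ωB97X-D/6-311+G(d,p)//B3LYP-D3(BJ)/def2-SVP, in electronic energy in the gas phase, raises the barrier, counted from the separated molecules, by 4.7 kcal/mol.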